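How high is the barrier of this step, and how much does the number depend on the level of theory?

Start with the bonds in `C[c:5]1[n:4][n:7][n:9](-c2cccc(-c3ccc(Cl)cc3)c2)[n:2]1>>C[C:5]#[N+:2][N-:9]c1cccc(-c2ccc(Cl)cc2)c1.[N:4]#[N:7]`: C5-N4 and N9-N7 have to break. Now read the left side slowly. It is a five-membered ring with four nitrogens and one carbon. Going round it, we meet C5, N4, N7, N9 and N2, and N2 closes back onto C5. A methyl group stands on C5, and N9 carries a phenyl ring, which itself bears a chlorophenyl ring. On the right side, N4 and N7 have left as dinitrogen. What remains is an open chain of C5, N2 and N9, drawn with a triple bond C5-N2, a positive charge on N2 and a negative charge on N9.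

As drawn, from left to right, this step is a loss of dinitrogen from a 2,5-disubstituted tetrazole to a nitrile imine.

The saddle point and the minima on both sides were optimised at B3LYP-D3(BJ)/def2-SVP, and each further level here is a single point on those geometries. Three questions are open. How much energy does the saddle point cost? Where do the two sides of the step stand relative to each other? And what do the further levels give?

Barriers are counted from the reactant at its lowest located minimum; unless something else is named they are given in electronic energy, in the gas phase, at B3LYP-D3(BJ)/def2-SVP. For the climb to the saddle point, the calculation gives a barrier of 39.1 kcal/mol in electronic energy above the reactant at its lowest located minimum at B3LYP-D3(BJ)/def2-SVP in the gas phase. Between the two sides of the step stands a 21.4 kcal/mol reaction energy in electronic energy between the separate, relaxed molecules of the two sides at B3LYP-D3(BJ)/def2-SVP in the gas phase.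

Now the basis set alone changes. The climb comes out as a barrier of 38.5 kcal/mol in electronic energy above the reactant at its lowest located minimum at B3LYP-D3(BJ)/6-31G(d)//B3LYP-D3(BJ)/def2-SVP in the gas phase. The two sides of the step are now separated by a 23.1 kcal/mol reaction energy in electronic energy between the separate, relaxed molecules of the two sides at B3LYP-D3(BJ)/6-31G(d)//B3LYP-D3(BJ)/def2-SVP in the gas phase. Going from B3LYP-D3(BJ)/def2-SVP to B3LYP-D3(BJ)/6-31G(d)//B3LYP-D3(BJ)/def2-SVP, in electronic energy in the gas phase, moves the barrier, counted from the reactant at its lowest located minimum, by 0.7 kcal/mol, which counts as about the same.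

The remaining level has a new functional and a new basis set. Here the step shows a barrier of 46.7 kcal/mol in electronic energy above the reactant at its lowest located minimum at ωB97X-D/def2-TZVP//B3LYP-D3(BJ)/def2-SVP in the gas phase. For the two sides, the calculation has a 21.8 kcal/mol reaction energy in electronic energy between the separate, relaxed molecules of the two sides at ωB97X-D/def2-TZVP//B3LYP-D3(BJ)/def2-SVP in the gas phase. Going from B3LYP-D3(BJ)/def2-SVP to ωB97X-D/def2-TZVP//B3LYP-D3(BJ)/def2-SVP, in electronic energy in the gas phase, raises the barrier, counted from the reactant at its lowest located minimum, by 7.6 kcal/mol.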